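`C1C[C:8](=[O+:7][O-:6])C1.[OH2:5]`

What happens at C8, O6 and O5 in this step? Let us take it from the drawing: `C1C[C:8](=[O+:7][O-:6])C1.[OH2:5]>>C1C[C:8]([O:7][OH:6])([OH:5])C1`. As drawn, from left to right, this step is an addition of the O-H bond of a single water or alcohol molecule across a carbonyl oxide, computed in the gas phase. The carbonyl oxide `[O-:6][O+:7]=[C:8]1CCC1` holds a ring of four carbon atoms. Two methylene groups of that ring flank C8, and C8 carries a double bond to O7. O7 bears a positive formal charge and is joined to O6, a terminal oxygen with a negative formal charge. The partner is water, `[OH2:5]`, with H5 on O5. The right side shows one molecule, `[OH:6][O:7][C:8]1([OH:5])CCC1`, where C8 bears a hydroxyl group through O5 and a hydroperoxy group made up of O7, O6 and H5. C8-O5 and O6-H5 are new bonds, and O5-H5 is lost. H5 passes from O5 to O6. C8-O7 drops to a single bond, and neither O7 nor O6 carries a formal charge. All energies are electronic energies in the gas phase; each reaction energy is taken between the separate, relaxed molecules of the two sides; the geometries come from B3LYP-D3(BJ)/def2-SVP and stay the same at both levels. This step's reaction energy is -47.9 kcal/mol at B3LYP/def2-SVP and -50.8 kcal/mol at B3LYP-D3(BJ)/def2-SVP: a shift of -2.9 kcal/mol. Among the 95 steps counted for this class, the shift has its median at -4.5 kcal/mol; -6.9 kcal/mol to -2.8 kcal/mol holds eight of ten; this step, one of those counted, lies inside that span. For a further step in this class, the reaction energy at B3LYP-D3(BJ)/def2-SVP is estimated as the one at B3LYP/def2-SVP less 4.5 kcal/mol; the margin is 2.4 kcal/mol (how far the span above reaches from its median); what the margin covers is the shift's spread among the counted steps, not the error of either level. On this step: -47.9 kcal/mol less 4.5 kcal/mol gives -52.4 kcal/mol; at B3LYP-D3(BJ)/def2-SVP the calculation gives -50.8 kcal/mol; the difference, 1.6 kcal/mol, is inside the margin.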